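I start at the reactant end of the path, with every bond as drawn. The reactant `C[C:2]1(C)[O:5][CH:1]=[C:8]1c1cccc(F)c1` holds a four-membered ring. Its atoms are C2, O5, C1 and C8. C2 carries two methyl groups. C8 carries the fluorophenyl ring. C1 carries one hydrogen and is joined to C8 by the drawn double bond. O5 links C1 and C2. That is the whole reactant, and I have it clear.

Now the full change, with the labels on: `C[C:2]1(C)[O:5][CH:1]=[C:8]1c1cccc(F)c1>>C[C:2](C)=[C:8](c1cccc(F)c1)[CH:1]=[O:5]`. As drawn, from left to right, this step is a four-electron ring opening of a 2H-oxete.

I compare the two sides atom by atom. O5-C2 breaks. That is the one bond lost, and the ring is open once it goes. O5-C1 rises to a double bond. C8-C2 rises to a double bond. C1-C8 drops to a single bond. So C1 and O5 become a carbonyl group attached to C8. C2 and C8 become the two ends of an alkene. C2 keeps both methyl groups. C1 keeps its hydrogen. C8 keeps the fluorophenyl ring, and its neighbours are the same three atoms on both sides. The drawings are settled.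

I fix my terms now. Here, unless the sentence names something else, read every energy as electronic energy at B3LYP-D3(BJ)/def2-SVP in the gas phase and every barrier as measured from the minimum at the reactant end of the path. Also, by bond order is meant the Wiberg bond order in the IAO basis, by charge the IAO charge.

On to the path, with O5-C2 as my ruler. What do that bond and the energy show on the climb? Once 50% of the stretch of the path in which the bonds change lies behind, the electronic energy at B3LYP-D3(BJ)/def2-SVP in the gas phase has come to 23.6 kcal/mol above the minimum at the reactant end of the path; O5-C2 measures 2.01 Å (bond order 0.51).

I stay with the same bond. By what point has O5-C2 made half of its change? O5-C2 has made half of its change by 54% of the stretch of the path in which the bonds change.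

Now the top of the climb. Where does the transition state lie? The transition state lies at 60% of that stretch. How high does it stand? In the calculation the climb comes out as a 24.3 kcal/mol barrier in electronic energy above the minimum at the reactant end of the path at B3LYP-D3(BJ)/def2-SVP in the gas phase. Beside it stands a 28.0 kcal/mol barrier in electronic energy above the minimum at the reactant end of the path at ωB97M-V/def2-TZVP//B3LYP-D3(BJ)/def2-SVP in the gas phase. How far has the breaking bond travelled at that saddle point? At the transition state the breaking bond stands at 59% of its change in bond order; under 40% counts as early and over 60% as late, so it is central; the per cent of the stretch measures something else, the place on the way. The path has a single stage.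

On the other side of the saddle point I look at O5-C2 again, and once 97% of the stretch of the path in which the bonds change lies behind, the electronic energy at B3LYP-D3(BJ)/def2-SVP in the gas phase has come to 18.1 kcal/mol above the minimum at the reactant end of the path; O5-C2 measures 2.37 Å (bond order 0.13).

At 97% of that stretch the path is not yet at its end: the energy there lies 36.9 kcal/mol above the minimum at the product end of the path. For the whole step, the calculation gives a -18.8 kcal/mol reaction energy in electronic energy between the minima at the two ends of the path at B3LYP-D3(BJ)/def2-SVP in the gas phase.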